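The groups next to the reacting atoms can be read straight off the drawing: `Clc1ccc([N:3]=[N+:7]=[N-:5])cc1.O=C1OC[CH:1]=[CH:8]1>>O=C1OC[C@H:1]2[N:5]=[N:7][N:3](c3ccc(Cl)cc3)[C@@H:8]12`. On the azide, N3 carries the para-chlorophenyl ring, N7 sits between N3 and N5, and N5 is the bare end of the chain. On the lactone, C8 is bonded to the carbonyl carbon of the ester group, while C1 is bonded to the ring methylene that leads to the ring oxygen. N3-C8 forms, N5-C1 forms, and C8-C1 and N3-N7 each drop to a single bond. The product has a new ring of five atoms, made of N3, N7, N5, C1 and C8, fused onto the lactone.

As drawn, from left to right, this step is a 1,3-dipolar cycloaddition of an azide to an alkene.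

The forecaster reasoned that the ester group would lower the empty orbital of the alkene. It reasoned that this would keep the barrier below the range of unactivated alkenes. The forecaster thought that the chlorine on the aryl ring would have a small effect on the barrier. It assumed that the cost of bringing two molecules together would stay out of an electronic energy. On the reaction energy the forecaster reasoned that two pi bonds would be traded for two sigma bonds. It expected the azide and the alkene each to give up some stabilisation. It expected the fused product to lie below the separated molecules.

The level is ωB97M-V/def2-TZVP//B3LYP-D3(BJ)/def2-SVP in the gas phase, the energies are given in electronic energy and a barrier is counted from the separated molecules, unless something else is named. The calculation gives a 19.4 kcal/mol barrier in electronic energy above the separated molecules at ωB97M-V/def2-TZVP//B3LYP-D3(BJ)/def2-SVP in the gas phase. As for the height of this step, the blind forecast of 21.0 kcal/mol for the barrier in electronic energy above the separated molecules at ωB97M-V/def2-TZVP//B3LYP-D3(BJ)/def2-SVP in the gas phase proved 1.6 kcal/mol too high, which counts as a hit.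

That is one number among several for the same saddle point. Next comes a 20.5 kcal/mol barrier in electronic energy with zero-point energy above the separated molecules at ωB97M-V/def2-TZVP//B3LYP-D3(BJ)/def2-SVP in the gas phase. Then there is a 20.0 kcal/mol barrier in enthalpy above the separated molecules at ωB97M-V/def2-TZVP//B3LYP-D3(BJ)/def2-SVP in the gas phase. Free energy comes in with a 33.4 kcal/mol barrier in free energy (harmonic, 1 atm) above the separated molecules at ωB97M-V/def2-TZVP//B3LYP-D3(BJ)/def2-SVP in the gas phase. A separate treatment of the low modes gives a 34.3 kcal/mol barrier in free energy (low modes after Grimme, 1 atm) above the separated molecules at ωB97M-V/def2-TZVP//B3LYP-D3(BJ)/def2-SVP in the gas phase. The standard state of a free energy for dissolved molecules is the reference concentration at which each species is counted. With that reference changed, the two values are a 31.5 kcal/mol barrier in free energy (harmonic, 1 M) above the separated molecules at ωB97M-V/def2-TZVP//B3LYP-D3(BJ)/def2-SVP in the gas phase and a 32.4 kcal/mol barrier in free energy (low modes after Grimme, 1 M) above the separated molecules at ωB97M-V/def2-TZVP//B3LYP-D3(BJ)/def2-SVP in the gas phase.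

The method can be varied as well. One set of structures, the saddle point and the minima on both sides as optimised at B3LYP-D3(BJ)/def2-SVP, gives a barrier in electronic energy above the separated molecules in the gas phase of 12.2 kcal/mol at B3LYP-D3(BJ)/def2-SVP, 18.4 kcal/mol at M06-2X/6-311+G(d,p), 22.0 kcal/mol at M06-2X/def2-TZVP, 16.1 kcal/mol at PBE0-D3(BJ)/def2-TZVP and 19.4 kcal/mol at ωB97M-V/def2-TZVP. Taken one at a time, from B3LYP-D3(BJ)/def2-SVP to M06-2X/6-311+G(d,p)//B3LYP-D3(BJ)/def2-SVP the barrier, counted from the separated molecules, rises by 6.2 kcal/mol; both barriers are in electronic energy in the gas phase. Next in line, from B3LYP-D3(BJ)/def2-SVP to M06-2X/def2-TZVP//B3LYP-D3(BJ)/def2-SVP the barrier, counted from the separated molecules, rises by 9.8 kcal/mol; both barriers are in electronic energy in the gas phase. The third comparison runs the same way: from B3LYP-D3(BJ)/def2-SVP to PBE0-D3(BJ)/def2-TZVP//B3LYP-D3(BJ)/def2-SVP the barrier, counted from the separated molecules, rises by 3.9 kcal/mol; both barriers are in electronic energy in the gas phase.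

Solvent models come in last. The barrier, counted from the separated molecules, rises by 2.9 kcal/mol on the way from the gas phase into a conductor-like polarizable continuum model of acetonitrile, at B3LYP-D3(BJ)/def2-SVP, in electronic energy. With the other model of that solvent, the barrier, counted from the separated molecules, rises by 1.8 kcal/mol on the way from the gas phase into the SMD (solvation model based on density) continuum model of acetonitrile, at B3LYP-D3(BJ)/def2-SVP, in electronic energy. The second solvent gets the same two comparisons. The barrier, counted from the separated molecules, rises by 1.6 kcal/mol on the way from the gas phase into a conductor-like polarizable continuum model of toluene, at B3LYP-D3(BJ)/def2-SVP, in electronic energy. With its other model, the barrier, counted from the separated molecules, moves by 0.7 kcal/mol on the way from the gas phase into the SMD (solvation model based on density) continuum model of toluene, at B3LYP-D3(BJ)/def2-SVP, in electronic energy: the two values count as about the same.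

Where does the step lead? The path ends with a reaction energy of -20.5 kcal/mol in electronic energy between the minima at the two ends of the path at ωB97M-V/def2-TZVP//B3LYP-D3(BJ)/def2-SVP in the gas phase. The same minima show a reaction energy of -16.7 kcal/mol in electronic energy between the minima at the two ends of the path at B3LYP-D3(BJ)/def2-SVP in the gas phase. The separate molecules give a reaction energy of -25.6 kcal/mol in electronic energy between the separate, relaxed molecules of the two sides at ωB97M-V/def2-TZVP//B3LYP-D3(BJ)/def2-SVP in the gas phase. The blind forecast of -25.0 kcal/mol for the reaction energy in electronic energy between the separate, relaxed molecules of the two sides at ωB97M-V/def2-TZVP//B3LYP-D3(BJ)/def2-SVP in the gas phase proved 0.6 kcal/mol too high, which counts as a hit.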